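Two imine units flank a carbonyl group in the reactant of the step `[H]/N=[CH:6]/[C:5](=O)/[N:3]=[CH:7]/C>>[H]/N=[CH:6]/[CH:7](C)[N:3]=[C:5]=O`. Its class: steps of two public data sets, computed anew, in which bonds between the same elements form, break and change their order in the same pattern.

The reactant is an open chain with no ring. C5 is the carbonyl carbon: it carries the oxygen by a double bond and has C6 and N3 as its two further neighbours. C6 bears one hydrogen and is doubly bonded to a terminal nitrogen, which itself bears one hydrogen. N3 carries no hydrogen; it is singly bonded to C5 and doubly bonded to C7. C7 bears one hydrogen and a methyl group. The two carbons C6 and C7 are linked through C5 and N3, and no bond joins them directly in the reactant.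

In the step, the C6-C7 bond forms and the C5-C6 bond breaks: C6 exchanges C5 for C7 as its carbon neighbour. C5-N3 rises to a double bond, and C7-N3 drops to a single bond. At the saddle point, C5, N3, C7 and C6 form a ring of four atoms. The carbon-oxygen double bond, the methyl group and the terminal imine double bond stand unchanged on both sides of the arrow, and every hydrogen stays on the atom that bears it in the reactant. N3 has C5 and C7 as its two neighbours on both sides.

The product is an isocyanate: C5 now bears N3 and the oxygen, each by a double bond, and C7 is a saturated carbon with four different substituents, namely hydrogen, the methyl group, N3 and C6.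

Electronic energies in the gas phase, barriers from the minimum at the reactant end of the path; both levels on geometries from B3LYP-D3(BJ)/def2-SVP. At B3LYP/def2-SVP this step's barrier is 73.2 kcal/mol, at B3LYP-D3(BJ)/def2-SVP 72.6 kcal/mol: a move by -0.6 kcal/mol. The 135 steps of its class computed alike show -0.6 kcal/mol in the median for that change, eight of ten between -1.4 kcal/mol and +0.3 kcal/mol: this step lies inside that span. The barrier at B3LYP/def2-SVP with the class's median added came within 0.9 kcal/mol of the barrier at B3LYP-D3(BJ)/def2-SVP in eight of ten or more of these steps: allow for as much on a next step of the class. For this step the sum is 72.6 kcal/mol and the barrier at B3LYP-D3(BJ)/def2-SVP 72.6 kcal/mol: 0.0 kcal/mol apart, within the allowance; taken as it is, the barrier at B3LYP/def2-SVP misses that at B3LYP-D3(BJ)/def2-SVP by 0.6 kcal/mol; this step is one of the 135 steps counted.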